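The step for these notes: `c1c(Cl)c(Cl)cc2n(c(nc21)NCCC)[C@H]1[C@@H]([C@H](O)[C@@H:8](C)O1)O.c1cc2c(cc1)C([N:5]([O:9])C2=O)=O>>CCCNc1nc2cc(c(cc2n1[C@H]1[C@@H]([C@@H]([C:8](O1)C)O)O)Cl)Cl.[OH:9][N:5]1C(c2ccccc2C1=O)=O`

The forecaster reasoned that the radical left at C8 would be tertiary and stabilised by a lone pair on the neighbouring ring oxygen. The forecaster judged that the electron-withdrawing hydroxyl group next door would take back some of that benefit. The forecaster expected the step to be mildly uphill, since the oxyl radical should be delocalised and the new oxygen-hydrogen bond should be fairly weak. An electrophilic oxyl radical should suit the hydridic C8-H8 bond, and polar charge transfer should help the transition state. Loss of the stretching zero-point energy should lower the barrier slightly. The forecaster argued that the reference would be the two partners held together by contacts from the sugar hydroxyl groups or the amino group to the imide carbonyls. Those contacts might have to be partly disrupted, and the pair should be held more rigidly in a near-linear arrangement. The forecaster concluded that the free energy barrier should be somewhat above the electronic one. A mildly uphill step should have a transition state a little late. It expected the breaking C8-H8 bond to be stretched well beyond its normal length, and it expected H8 to sit somewhat nearer O9. The forecaster had the structures, the bonds that change, the method and what was asked, but no number.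

As drawn, the step is a hydrogen atom transfer to the phthalimide N-oxyl radical.

In the reactant C8 is a carbon of the five-membered sugar ring, bonded to the ring oxygen and the methyl group, with H8 on it. In the product the former H8 is bonded to O9, and N5 and O9 are bonded on both sides.

Gas-phase free energy (low modes treated after Grimme, at 298 K and 1 atm) is meant, measured from the complex of the two partners. The source of both geometries and energies is a neural network potential, OrbMol v2. The potential was fitted to ωB97M-V with def2-TZVPD. The electronic energies were corrected by a small network taught on related steps at the potential's target DFT level.

The barrier comes first. The computation shows a 20.0 kcal/mol barrier. The blind guess of 15.0 kcal/mol for the barrier was 5.0 kcal/mol too low. Next comes a 13.3 kcal/mol reaction energy, between the path's two minima, with the products together as one complex. Only one starting conformer and arrangement of the partners was followed.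

On to the geometry. The neighbouring N5-O9 bond appears in all three pictures, as N5-O9 at 1.25 Å at the path's start, N5-O9 at 1.33 Å in the transition structure and N5-O9 at 1.37 Å at the product end of the path.

Now the forming bond. The product shows H8-O9 at 0.98 Å at the end of the path, and the saddle point shows H8-O9 of length 1.21 Å in the transition structure. The guess of 1.21 Å for H8-O9 was right to the printed digit.

Last comes the breaking bond. On the other side of H8, the reactant has a C8-H8 separation of 1.09 Å at the reactant end of the path, and the saddle point has C8-H8 of length 1.33 Å at the saddle point. The guess of 1.31 Å for C8-H8 was 0.02 Å too short. Not drawn is a hydrogen bond at the saddle point and at the end, from a hydroxyl hydrogen that stays on its atom to a carbonyl oxygen (two bonds from N5). Thermal terms were taken from the potential without the correction.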